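`[CH3:9][OH:3].CCC/[N:4]=[CH:7]/c1ccccc1`

The reacting carbon of methanol, C9, bears three hydrogens, among them H9, and the oxygen O3, which in turn bears H3. In the imine, the carbon C7 of the double bond carries a phenyl ring and one hydrogen, and the nitrogen N4 carries a propyl chain through its methylene end; neither atom bears any other group. The reaction as drawn is `[CH3:9][OH:3].CCC/[N:4]=[CH:7]/c1ccccc1>>[CH2:9]=[O:3].CCC[NH:4][CH2:7]c1ccccc1`. As drawn, from left to right, this step is an uncatalysed transfer of two hydrogens from an alcohol to an imine. Methanol supplies both hydrogens, one from its carbon and one from its oxygen, and both land on the two atoms of the imine double bond. H9 moves from carbon to carbon: H9-C9 breaks and H9-C7 forms. H3 moves from oxygen to nitrogen: O3-H3 breaks and H3-N4 forms. Two bonds to hydrogen thus break on the methanol side and two form on the imine side. In the same step the two heavy-atom bonds change their order: C9-O3 rises to a double bond, and C7-N4 drops to a single bond. The phenyl ring and the propyl chain stay as drawn, and no bond within them appears among the changes. C9 and O3 end as formaldehyde, `[CH2:9]=[O:3]`, with two hydrogens remaining on C9 and none on O3. The other product is the secondary amine `CCC[NH:4][CH2:7]c1ccccc1`: C7 is now a methylene carbon between the phenyl ring and N4, and N4 bears the former H3 beside the propyl chain. The geometries come from B3LYP-D3(BJ)/def2-SVP; the barriers, electronic energies in the gas phase, count from the separated molecules. This step's barrier is 31.3 kcal/mol at M06-2X/def2-TZVP and 30.8 kcal/mol at ωB97M-V/def2-TZVP: it moves by -0.5 kcal/mol. Of its class 50 steps are computed alike: for them that move has a median of -0.2 kcal/mol, and eight of ten lie between -0.7 kcal/mol and +0.2 kcal/mol: this step lies inside that span. Between M06-2X/def2-TZVP and ωB97M-V/def2-TZVP the class's median move is small, -0.2 kcal/mol: on a next step of this class computed alike it is the allowance that counts: 0.5 kcal/mol around the barrier at M06-2X/def2-TZVP with the median added, as in eight of ten or more of these steps. For this step too the sum came within the allowance: 31.1 kcal/mol, 0.3 kcal/mol from its barrier at ωB97M-V/def2-TZVP; taken as it is, the barrier at M06-2X/def2-TZVP misses that at ωB97M-V/def2-TZVP by 0.5 kcal/mol; this step is one of the 50 steps counted.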